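The groups on and next to the reacting atoms can be read off the reaction as drawn: `COC(=O)[c:4]1c(=O)o[cH:5][cH:8][cH:2]1.C=CC[CH:9]=[CH2:6]>>C=CC[C@@H:9]1[C@@H:5]2OC(=O)[C@@:4](C(=O)OC)([CH:2]=[CH:8]2)[CH2:6]1`. As drawn, from left to right, this step is a Diels-Alder reaction of a 2-pyrone with an alkene.

The pyrone `COC(=O)[c:4]1[cH:2][cH:8][cH:5]oc1=O` is a six-membered cyclic ester of five carbons and one oxygen, and the ring oxygen is bonded to the lactone carbonyl carbon on one side and to C5 on the other. C4 stands next to that carbonyl carbon and bears a methyl ester group, so it has a carbonyl group on its substituent and another as its neighbour in the ring. C4 carries no hydrogen. At the other end of the reacting stretch of carbons C4, C2, C8 and C5, C5 bears one hydrogen and the ring oxygen. C2 and C8, the two carbons between these ends, bear one hydrogen each.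

The alkene `C=CC[CH:9]=[CH2:6]` is a five-carbon chain with a methylene group between two vinyl groups. One of these vinyl groups reacts: C6 is its terminal methylene carbon, and C9 bears one hydrogen and the chain that leads to the other vinyl group.

Two bonds form. The new bond C4-C6 forms between the ester-bearing ring carbon and the methylene end of the alkene, and the new bond C5-C9 forms between the oxygen-bearing ring carbon and the substituted alkene carbon. In the same step, C6-C9 drops to a single bond, C4-C2 drops to a single bond, C8-C5 drops to a single bond, and C2-C8 rises to a double bond.

The product `C=CC[C@H:9]1[CH2:6][C@:4]2(C(=O)OC)[CH:2]=[CH:8][C@H:5]1OC2=O` holds a new six-membered carbocycle of C4, C2, C8, C5, C9 and C6, bridged between C4 and C5 by the lactone unit. C4 is now a quaternary carbon that bears the methyl ester group, and C9 bears the allyl side chain.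

Counted from the separated molecules; in this class two molecules meet at the saddle point; all at B3LYP-D3(BJ)/def2-SVP, geometries and harmonic frequencies too, as ideal gases at 298.15 K and 1 atm each. Added here are the changes in zero-point energy and thermal enthalpy and the entropy term, which is minus the temperature times the change in entropy. A correction of +14.8 kcal/mol leads from 15.4 kcal/mol in electronic energy to 30.2 kcal/mol in free energy. By itself the entropy term is +14.1 kcal/mol: two molecules that moved freely are one unit at the saddle point, and that motion is now vibration. Four in five of 34 counted reactions of the class show a correction from +14.8 kcal/mol to +16.1 kcal/mol, median +15.5 kcal/mol; here it lies at the lower end of that range. A margin of 0.7 kcal/mol around the electronic barrier plus 15.5 kcal/mol took in at least four in five of these reactions: keep it for a further reaction. This reaction's own sum, 30.9 kcal/mol, misses the computed 30.2 kcal/mol by 0.7 kcal/mol: inside the margin.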